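On the left of `CO/[C:8](=[N:9]\C)[N-:2][N+:3]#[C:5]c1ccccc1Cl>>CO[c:8]1[n:9](C)[c:5](-c2ccccc2Cl)[n:3][n:2]1`, C5 carries an ortho-chlorophenyl group and is drawn with a triple bond to N3, which bears the positive charge. N2, next to it, bears the negative charge and is joined to C8. C8 also carries a methoxy group and is drawn with a double bond to N9, and N9 carries a methyl group. The open chain runs C5, N3, N2, C8, N9, so its two ends can meet. On the right, C5-N9 forms, N3-C5 drops to a double bond, C8-N9 drops to a single bond and N2-C8 rises to a double bond. The product as drawn holds a five-membered ring of two carbons and three nitrogens.

As drawn, from left to right, this step is a ring closure of an N-imidoyl nitrile imine to a 4H-1,2,4-triazole.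

How high is the climb to that ring, and how far does the figure move when the kind of energy or the level changes?

For a starting figure, unless the sentence names something else, read every energy as electronic energy at ωB97M-V/def2-TZVP on geometries from B3LYP-D3(BJ)/def2-SVP in the gas phase and every barrier as measured from the reactant at its lowest located minimum. The calculation places this ring closure at a barrier of 5.3 kcal/mol above the reactant at its lowest located minimum, in electronic energy at ωB97M-V/def2-TZVP//B3LYP-D3(BJ)/def2-SVP in the gas phase.

Now the kinds of energy, one at a time. Counting zero-point energy, the step has a barrier of 4.9 kcal/mol above the reactant at its lowest located minimum, in electronic energy with zero-point energy at ωB97M-V/def2-TZVP//B3LYP-D3(BJ)/def2-SVP in the gas phase. Enthalpy gives a barrier of 4.3 kcal/mol above the reactant at its lowest located minimum, in enthalpy at ωB97M-V/def2-TZVP//B3LYP-D3(BJ)/def2-SVP in the gas phase.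

The free energy of activation is the gap in free energy between the saddle point and the starting minimum, the quantity that goes into a rate.

With all modes harmonic, the step comes to a barrier of 5.9 kcal/mol above the reactant at its lowest located minimum, in free energy (harmonic, 1 atm) at ωB97M-V/def2-TZVP//B3LYP-D3(BJ)/def2-SVP in the gas phase. A separate treatment of the low modes gives a barrier of 5.6 kcal/mol above the reactant at its lowest located minimum, in free energy (low modes after Grimme, 1 atm) at ωB97M-V/def2-TZVP//B3LYP-D3(BJ)/def2-SVP in the gas phase. Changing the standard state on the harmonic figure gives a barrier of 5.9 kcal/mol above the reactant at its lowest located minimum, in free energy (harmonic, 1 M) at ωB97M-V/def2-TZVP//B3LYP-D3(BJ)/def2-SVP in the gas phase. The same change on the low-mode figure gives a barrier of 5.6 kcal/mol above the reactant at its lowest located minimum, in free energy (low modes after Grimme, 1 M) at ωB97M-V/def2-TZVP//B3LYP-D3(BJ)/def2-SVP in the gas phase.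

What about the level, with the structures left alone? Keeping the structures of the saddle point and of the minima on both sides as B3LYP-D3(BJ)/def2-SVP gave them, the barrier in electronic energy above the reactant at its lowest located minimum in the gas phase is 6.3 kcal/mol at B3LYP-D3(BJ)/def2-SVP, 5.1 kcal/mol at B3LYP-D3(BJ)/6-31G(d), 6.4 kcal/mol at ωB97X-D/def2-SVP and 5.3 kcal/mol at ωB97M-V/def2-TZVP.

Two of these can be read against the level that supplied the geometries. From B3LYP-D3(BJ)/def2-SVP to B3LYP-D3(BJ)/6-31G(d)//B3LYP-D3(BJ)/def2-SVP the barrier, counted from the reactant at its lowest located minimum, falls by 1.2 kcal/mol; both barriers are in electronic energy in the gas phase. Then, from B3LYP-D3(BJ)/def2-SVP to ωB97X-D/def2-SVP//B3LYP-D3(BJ)/def2-SVP the barrier, counted from the reactant at its lowest located minimum, moves by 0.1 kcal/mol: the two values count as about the same; both barriers are in electronic energy in the gas phase.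

The ring closure ends with a reaction energy of -56.3 kcal/mol between the minima at the two ends of the path, in electronic energy at ωB97M-V/def2-TZVP//B3LYP-D3(BJ)/def2-SVP in the gas phase.

The same path shows a reaction energy of -47.3 kcal/mol between the minima at the two ends of the path, in electronic energy at B3LYP-D3(BJ)/def2-SVP in the gas phase.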